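`[CH3:5][OH:4].FC(F)(F)[C:2](C1OCCO1)=[O:8]>>[CH2:5]=[O:4].FC(F)(F)[C@H:2](C1OCCO1)[OH:8]`

`[CH3:5][OH:4].N#Cc1cccc([C:2](C(F)(F)F)=[O:8])c1>>[CH2:5]=[O:4].N#Cc1cccc([C@@H:2](C(F)(F)F)[OH:8])c1`

The pair shown is made of two reactions of a single class: from left to right as drawn, an uncatalysed transfer of two hydrogens from an alcohol to a carbonyl group each time.

The two structures differ at a single position: the group on C2 is a 1,3-dioxolan-2-yl group in the 1,3-dioxolan-2-yl member and a 3-cyanophenyl group in the 3-cyanophenyl member. The left-hand side of each reaction holds methanol and a trifluoromethyl ketone. In methanol, C5 carries H5 and is singly bonded to O4, which carries H4. In the ketone, C2 is doubly bonded to O8 and bears the trifluoromethyl group and the varied group. The right-hand side of each reaction holds formaldehyde and a secondary alcohol. For both members, the right-hand side has the new bonds H5-C2 and H4-O8, while H5-C5 and O4-H4 are lost. C5-O4 rises to a double bond, and C2-O8 drops to a single bond. The varied group sits directly on C2, an atom whose bonds change, on the left-hand and the right-hand side alike. In the 1,3-dioxolan-2-yl member, the atom bonded to C2 is the ring carbon between the two oxygens of the five-membered ring. In the 3-cyanophenyl member, the atom bonded to C2 is a carbon of the benzene ring, and the cyano group stands further off, meta to that carbon.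

One definition serves both members: right-hand side less left-hand side, taken between the separate, relaxed molecules of the two sides; lower means more negative or less positive, and a lower member is named only where the two differ by more than 1.0 kcal/mol; the same structures, those optimised at B3LYP-D3(BJ)/def2-SVP, are used at both levels; what is compared throughout is the electronic reaction energy in the gas phase. At M06-2X/def2-TZVP, -6.9 kcal/mol is computed as the reaction energy of the 1,3-dioxolan-2-yl member, 0.2 kcal/mol as that of the 3-cyanophenyl member: a difference of 7.1 kcal/mol, and the 1,3-dioxolan-2-yl member lies lower. For the reaction energy at ωB97M-V/def2-TZVP the calculation returns -6.5 kcal/mol for the 1,3-dioxolan-2-yl member and 0.1 kcal/mol for the 3-cyanophenyl member; the two differ by 6.6 kcal/mol, with the 1,3-dioxolan-2-yl member the lower. Subtracting the 1,3-dioxolan-2-yl member's reaction energy from the 3-cyanophenyl member's gives the energy of a formal exchange: the 3-cyanophenyl member's reaction forwards, the 1,3-dioxolan-2-yl member's backwards. On going from M06-2X/def2-TZVP to ωB97M-V/def2-TZVP the reaction energy of the 1,3-dioxolan-2-yl member shifts by +0.4 kcal/mol, the one of the 3-cyanophenyl member by -0.1 kcal/mol; the difference between the two changes by 0.5 kcal/mol, from +7.1 kcal/mol to +6.6 kcal/mol. From 225 reactions of this class 249 pairs were formed and counted: by size, reaction energies shift by 0.2 kcal/mol in the median and differences change by 0.2 kcal/mol; eight in ten differences change by no more than 0.4 kcal/mol; 154 pairs can be ranked at M06-2X/def2-TZVP, and at ωB97M-V/def2-TZVP the ranking is unchanged in 150, reversed in none and lost, as too close, in 4; this pair is part of that count. For a pair of the class that was not counted, the difference at M06-2X/def2-TZVP serves as the estimate at ωB97M-V/def2-TZVP, to within 0.4 kcal/mol eight times out of ten; in 150 of the 154 ranked pairs the lower member stays the same; in this class one reaction energy alone shifts no more than a difference changes: 0.2 kcal/mol against 0.2 kcal/mol in the median; the 0.4 kcal/mol reflects how the differences scatter, not how accurate either level is. For this pair the rule is off by 0.5 kcal/mol, a miss outside the 0.4 kcal/mol that covers eight pairs in ten; at M06-2X/def2-TZVP as at ωB97M-V/def2-TZVP, the lower reaction energy belongs to the 1,3-dioxolan-2-yl member.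

How often such an estimate holds was counted on some computed cases of the class; for further cases it may hold less often.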